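`C[n:7]1[n:3][n:5][c:2](-c2ccc(-c3ncco3)o2)[n:6]1`

Study notes, the ring with the furan on it. As drawn, the methyl group sits on N7 and a furan ring sits on C2, and that furan ring carries an oxazole ring of its own. N6 stands in the five-membered ring between C2 and N7, bonded to both. N3 and N5 are bonded to each other and complete the ring, with N3 on N7 and N5 on C2. Neither of those two atoms carries a substituent.

The step as drawn: `C[n:7]1[n:3][n:5][c:2](-c2ccc(-c3ncco3)o2)[n:6]1>>C[N-:7][N+:6]#[C:2]c1ccc(-c2ncco2)o1.[N:3]#[N:5]`.

As drawn, from left to right, this step is a loss of dinitrogen from a 2,5-disubstituted tetrazole to a nitrile imine.

Reading the two sides against each other, C2-N5 breaks and N7-N3 breaks. N3 and N5 leave as one molecule, and C2, N6 and N7 stay joined in a chain that keeps the furan and the methyl group.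

Now the forecast made from structures alone. The forecaster reasoned that tetrazoles like this one would need strong heating to lose dinitrogen. It thought the aryl group on C2 would ease the barrier somewhat but not dramatically. The forecaster argued that N7-N3 would be the weaker bond and that the lone pairs on N3 and N7 would repel each other. It expected N7-N3 to stretch first, with C2-N5 following. The forecaster reasoned that the ring would be destroyed before the strong triple bonds were fully formed, so the transition state should sit near the middle of the path. The whole process should pass through one concerted stage, with one transition state and no intermediate.

On to the path. For everything along it, what follows is electronic energy at B3LYP-D3(BJ)/def2-SVP in the gas phase wherever nothing else is named, with each barrier counted from the minimum at the reactant end of the path. The bond orders are of Wiberg's kind, in the IAO basis and the charges are IAO charges.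

Take C2-N5 and N7-N3 on the climb: 3% into the stretch of the path in which the bonds change, the electronic energy at B3LYP-D3(BJ)/def2-SVP in the gas phase stands at 10.5 kcal/mol above the minimum at the reactant end of the path; C2-N5 is 1.38 Å long (bond order 1.25), N7-N3 is 1.46 Å long (1.15).

Do C2-N5 and N7-N3 change together or one after the other? The blind forecast that N7-N3 would change before C2-N5 along the path has the numbers leaning in its favour: they put N7-N3 ahead, though not by enough on every measure for a firm call. For the bonds themselves, N7-N3 is half changed at 32% of the stretch of the path in which the bonds change, and C2-N5 is half changed at 48% of that stretch.

Where does the transition state lie? The transition state lies at 54% of that stretch. The blind forecast that the transition state would be central does not hold: the two breaking bonds have made 67% of their change in bond order at the transition state, on average: by that measure (under 40% early, over 60% late) it is late; where it lies on the way, in per cent of the stretch, is another measure.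

What do C2-N5 and N7-N3 look like at the saddle? 54% into the stretch of the path in which the bonds change, the electronic energy at B3LYP-D3(BJ)/def2-SVP in the gas phase stands at 43.6 kcal/mol above the minimum at the reactant end of the path; C2-N5 is 1.81 Å long (bond order 0.52), N7-N3 is 2.12 Å long (0.35).

How high is the climb? The calculation gives a barrier in electronic energy above the minimum at the reactant end of the path at ωB97M-V/def2-TZVP//B3LYP-D3(BJ)/def2-SVP in the gas phase that comes to 51.8 kcal/mol. Beside it stands a barrier in electronic energy above the minimum at the reactant end of the path at B3LYP-D3(BJ)/def2-SVP in the gas phase that comes to 43.6 kcal/mol. The blind forecast of 40.0 kcal/mol for the barrier in electronic energy above the minimum at the reactant end of the path at B3LYP-D3(BJ)/def2-SVP in the gas phase was 3.6 kcal/mol too low.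

On the shape of the path, the blind forecast that the path would run in one stage holds: the path has a single stage.

Once more C2-N5 and N7-N3: 98% into the stretch of the path in which the bonds change, the electronic energy at B3LYP-D3(BJ)/def2-SVP in the gas phase stands at 30.3 kcal/mol above the minimum at the reactant end of the path; C2-N5 is 2.40 Å long (bond order 0.08), N7-N3 is 2.54 Å long (0.08).

The point at 98% of that stretch is not the path's end: its energy stands 8.6 kcal/mol above the minimum at the product end of the path. In the calculation the step comes with a reaction energy in electronic energy between the minima at the two ends of the path at B3LYP-D3(BJ)/def2-SVP in the gas phase that comes to 21.7 kcal/mol.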